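When `CS(=O)(=O)N=[N+]=[N-]` meets `C=CNC(C)=O`, which end of the nitrogen chain bonds to which carbon? Let us put the atoms on the board and number them. In `CS(=O)(=O)[N:6]=[N+:5]=[N-:4]` the chain runs N6, N5, N4: N6 carries the methanesulfonyl group, N5 in the middle has the formal plus charge, and N4 at the terminus has the formal minus charge. In `CC(=O)N[CH:8]=[CH2:1]` the double bond joins C8, which carries the acetylated nitrogen, to C1, the unsubstituted methylene end.

We can close a five-membered ring from these atoms, with N4 and N6 each taking one carbon. There are two ways to pair them. One pairing is `CS(=O)(=O)[N:6]=[N+:5]=[N-:4].CC(=O)N[CH:8]=[CH2:1]>>CC(=O)N[C@H:8]1[N:4]=[N:5][N:6](S(C)(=O)=O)[CH2:1]1`: N6-C1 forms and N4-C8 forms, and the substituted carbon ends up at the terminal nitrogen in `CC(=O)N[C@@H]1CN(S(C)(=O)=O)N=N1`. The other pairing is `CS(=O)(=O)[N:6]=[N+:5]=[N-:4].CC(=O)N[CH:8]=[CH2:1]>>CC(=O)N[C@@H:8]1[N:6](S(C)(=O)=O)[N:5]=[N:4][CH2:1]1`: N6-C8 forms and N4-C1 forms, and the substituted carbon ends up at the substituted nitrogen in `CC(=O)N[C@H:8]1[CH2:1][N:4]=[N:5][N:6]1S(C)(=O)=O`. On both paths C1-C8 drops to a single bond, and N6-N5 drops to a single bond as well.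

That leaves us three questions on the board. How far has each new bond come at each transition state? How high is each barrier? And do the two new bonds on one path keep pace with each other?

To talk about how far a bond has come, we need a yardstick: the bond orders are of Wiberg's kind, in the IAO basis, at B3LYP-D3(BJ)/def2-SVP. We start with the pairing of N4 to C8. Its transition state has the reacting atoms in a ring of five atoms. N6-C1 has covered 36% of the way to its product bond order at the transition state of the substituted carbon at terminal nitrogen path, and N4-C8 has covered 33% of the way to its product bond order. Now we turn to the pairing of N4 to C1, again with a ring of five atoms at the transition state. N6-C8 has covered 24% of the way to its product bond order at the transition state of the substituted carbon at substituted nitrogen path, and N4-C1 has covered 41% of the way to its product bond order.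

Now the energies, with one convention for all of them: energies are given in electronic energy at ωB97M-V/def2-TZVP//B3LYP-D3(BJ)/def2-SVP in the gas phase and a barrier is counted from the separated molecules, unless something else is named. Do the two products themselves differ? In the calculation, the reaction energy in electronic energy between the separate, relaxed molecules of the two sides at ωB97M-V/def2-TZVP//B3LYP-D3(BJ)/def2-SVP in the gas phase on the substituted carbon at substituted nitrogen path, -29.3 kcal/mol, and that on the substituted carbon at terminal nitrogen path, -29.1 kcal/mol, are about the same.

We come to the two barriers, set side by side: from the substituted carbon at substituted nitrogen path to the substituted carbon at terminal nitrogen path the barrier in electronic energy above the separated molecules at ωB97M-V/def2-TZVP//B3LYP-D3(BJ)/def2-SVP in the gas phase goes up by 4.2 kcal/mol, from 17.1 kcal/mol to 21.3 kcal/mol. For the fork we drew, the substituted carbon at substituted nitrogen path is favoured over the substituted carbon at terminal nitrogen path, of the paths computed.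

Let us now take the two transition states apart, one question at a time. How far have they come overall? The mean share of their change in bond order that the two forming bonds have made at the transition state of the substituted carbon at substituted nitrogen path, 32%, and that at the transition state of the substituted carbon at terminal nitrogen path, 35%, are about the same. Where do they stand on their paths? The transition state is early in both paths. Do the new bonds keep pace? The synchronicity at the transition state of the substituted carbon at terminal nitrogen path, 0.96, is larger than that at the transition state of the substituted carbon at substituted nitrogen path, 0.74. Bond by bond, at the transition state of the substituted carbon at substituted nitrogen path, N4-C1 is further along than N6-C8, and at the transition state of the substituted carbon at terminal nitrogen path, N6-C1 and N4-C8 are about equally far along.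

We end on the same two transition states once again: the barrier in electronic energy above the separated molecules at B3LYP-D3(BJ)/def2-SVP in the gas phase on the substituted carbon at substituted nitrogen path, 8.5 kcal/mol, is lower than that on the substituted carbon at terminal nitrogen path, 13.0 kcal/mol.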